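A: Start from `[OH+]=C([CH:9]=[CH2:4])/[CH:8]=[CH:7]/c1cccc(C(F)(F)F)c1>>OC1=[CH:8][C@@H:7](c2cccc(C(F)(F)F)c2)[CH2:4][CH+:9]1`. C4-C7 has to form, C4-C9 drops to a single bond, and C8-C7 drops to a single bond. Nothing breaks outright.

B: What does the reactant look like around those atoms?

A: Read `[CH2:4]=[CH:9]C(=[OH+])/[CH:8]=[CH:7]/c1cccc(C(F)(F)F)c1` from the middle. One carbon bears the protonated oxygen, and two arms leave that carbon. One arm is a vinyl group: C9 is attached to the carbon that bears oxygen, and C4 is the terminal methylene. In the other arm, C8 is attached to that same carbon and C7 stands at the outer end. C7 carries the aryl ring, which has a trifluoromethyl group at its meta position.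

B: So the new bond joins the outer ends of the two arms?

A: Yes. C4 and C7 are those two ends, and linking them closes a ring.

B: What size of ring is that?

A: Count it in `OC1=[CH:8][C@@H:7](c2cccc(C(F)(F)F)c2)[CH2:4][CH+:9]1`: the carbon bearing oxygen, C8, C7, C4 and C9 make a ring of five atoms.

B: And where do the double bond and the formal charge end up?

A: As drawn, the positive charge stands on oxygen in the reactant and on C9 in the product. The oxygen is a hydroxyl group in the product, and the carbon bearing it has a double bond to C8. C7 is a stereocentre there, with the aryl ring and one hydrogen on it. C4 keeps its two hydrogens and is a ring methylene.

B: Does any hydrogen move?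

A: None does. The oxygen keeps its proton, and no bond of the aryl ring or the trifluoromethyl group stands among those that change.

B: How high is the barrier to that ring closure?

A: Each number in a solvent rests on single points at the gas-phase geometries, in electronic energy at B3LYP-D3(BJ)/def2-SVP, and is set against the gas phase; the barrier is counted from the minimum at the reactant end of the path; up to 0.5 kcal/mol counts as about the same.

B: The calculation gives a barrier of 23.6 kcal/mol in the gas phase.

A: Acetonitrile lowers the barrier by 2.8 kcal/mol in the conductor-like model and lowers it by 3.9 kcal/mol in SMD.

B: Toluene lowers the barrier by 1.6 kcal/mol in the conductor-like model and lowers it by 2.2 kcal/mol in SMD.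

A: Acetonitrile leaves the barrier 1.2 kcal/mol below where toluene leaves it, both in the conductor-like model.

B: By charge is meant the IAO charge.

A: The labelled atoms are C4, C7, C8 and C9, the four carbons of the two arms as drawn, where C4-C7 forms while C4-C9 and C8-C7 drop to single bonds.

B: The labelled atoms bear 0.15 e less charge, whatever its sign, at the transition state than at the reactant end of the path.

A: Take 100 steps computed alike whose labelled atoms bear over 0.10 e less charge, signs aside, at the transition state: acetonitrile in the conductor-like model lowers the barrier in 31 of them, leaves it about the same in 35 and raises it in 34; this step is among the 31 with the lower barrier; in SMD acetonitrile lowers this step's barrier.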